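The ring to watch has five atoms, and the acetoxymethyl member draws it plainly: `CC(=O)OC[CH2:6][S:3][S@:4](C(C)(C)C)=[O:8]>>CC(=O)OC[CH:6]=[S:3].CC(C)(C)[S:4][OH:8]`. Walk round it: C6 carries H6 and is bonded to S3, S3 is bonded to S4, S4 carries O8, and O8 closes the loop by taking H6. H6-O8 forms. H6-C6 breaks, and S3-S4 breaks in the same step. C6-S3 rises to a double bond and S4-O8 drops to a single bond. Nothing comes in from outside: one molecule goes in and two come out, `CC(=O)OC[CH:6]=[S:3]` and `CC(C)(C)[S:4][OH:8]`. In the molecule that takes H6, S4 has kept O8, and O8 now holds the former H6.

All six members run this same reaction through the same ring of five atoms, and the carbon group on S4 stays the same throughout. What a chemist changes here is the group on C6. That carbon is in the ring. The group is bonded straight to it and stays outside the ring. The six groups are acetoxymethyl, 2-furyl, pentafluorophenyl, propyl, ethyl and phenyl.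

They fall into two sets of three. The first set has an open chain on C6: `CC(=O)OC[CH2:6][S:3][S@@:4](=[O:8])C(C)(C)C`, whose acetoxymethyl chain carries an ester group one carbon away from C6, then `CCC[CH2:6][S:3][S@@:4](=[O:8])C(C)(C)C` with the propyl group and `CC[CH2:6][S:3][S@@:4](=[O:8])C(C)(C)C` with the ethyl group. The second set has a ring bonded directly to C6: `CC(C)(C)[S@:4](=[O:8])[S:3][CH2:6]c1ccco1`, with a five-membered ring whose oxygen stands next to the carbon bonded to C6, then `CC(C)(C)[S@@:4](=[O:8])[S:3][CH2:6]c1c(F)c(F)c(F)c(F)c1F`, with a six-carbon ring bearing five fluorines, and `CC(C)(C)[S@@:4](=[O:8])[S:3][CH2:6]c1ccccc1`, with a plain six-carbon ring. In the products of this second set, C6 stays bonded to the ring, and the double bond to S3 stands right beside it, as in `S=Cc1ccccc1`.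

How high is the climb for each group? And which other quantity changes from member to member along with that climb: the energy of the whole step, how far the bonds have come, or a distance in the ring?

One convention for the energies: what follows is electronic energy at ωB97M-V/def2-TZVP on geometries from B3LYP-D3(BJ)/def2-SVP in the gas phase, with each barrier counted from the reactant at its lowest located minimum, wherever nothing else is named. Starting with the open chains, the calculation has it that the highest barriers in electronic energy above the reactant at its lowest located minimum at ωB97M-V/def2-TZVP//B3LYP-D3(BJ)/def2-SVP in the gas phase in the series are about the same: 27.8 kcal/mol for the propyl member, 27.7 kcal/mol for the ethyl member and 27.5 kcal/mol for the acetoxymethyl member. For two of the members with a ring on C6, the barrier in electronic energy above the reactant at its lowest located minimum at ωB97M-V/def2-TZVP//B3LYP-D3(BJ)/def2-SVP in the gas phase for the 2-furyl member, 25.5 kcal/mol, is higher than that for the pentafluorophenyl member, 24.0 kcal/mol. The phenyl group gives a barrier for the phenyl member of 24.9 kcal/mol in electronic energy above the reactant at its lowest located minimum at ωB97M-V/def2-TZVP//B3LYP-D3(BJ)/def2-SVP in the gas phase. The six members span a range of 3.8 kcal/mol between the lowest and the highest value of the barrier in electronic energy above the reactant at its lowest located minimum at ωB97M-V/def2-TZVP//B3LYP-D3(BJ)/def2-SVP in the gas phase in the series.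

Now the whole step, from one reactant to two separate products. In rising order of the reaction energy in electronic energy between the separate, relaxed molecules of the two sides at ωB97M-V/def2-TZVP//B3LYP-D3(BJ)/def2-SVP in the gas phase: the 2-furyl member, 17.3 kcal/mol, and the phenyl member, 18.1 kcal/mol, about the same; the ethyl member, 20.8 kcal/mol, and the propyl member, 21.3 kcal/mol, about the same; the pentafluorophenyl member, 23.0 kcal/mol; the acetoxymethyl member, 24.3 kcal/mol. Does the reaction energy go along with the barrier here? Among the six members, in seven of the ten pairs that differ in both, the lower barrier in electronic energy above the reactant at its lowest located minimum at ωB97M-V/def2-TZVP//B3LYP-D3(BJ)/def2-SVP in the gas phase goes with the lower reaction energy between the separate, relaxed molecules of the two sides, in the other three with the higher: the two do not go one way together.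

Now the ring itself at the transition state. By bond order is meant the Wiberg bond order in the IAO basis, at B3LYP-D3(BJ)/def2-SVP. Where on the road from reactant to products does the saddle point lie? The transition state is central in all six members.

How do the bonds that break and form compare within a single member? Take the pentafluorophenyl member. H6-C6 has covered 58% of the way to its product bond order at the transition state of the pentafluorophenyl member, while S3-S4 has covered 42% of the way to its product bond order. At the transition state of the pentafluorophenyl member, H6-C6 is further along than S3-S4, and at the transition state of the pentafluorophenyl member, H6-C6 and H6-O8 are about equally far along. From the open chains, take the propyl member: at the transition state of the propyl member, H6-C6 and H6-O8 are about equally far along, and S3-S4 has covered 52% of the way to its product bond order at the transition state of the propyl member.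

Last come the distances themselves. Among the open chains, the optimised structures have lengths of 1.20 Å for H6-O8 and 1.41 Å for H6-C6 and 2.57 Å for S3-S4 at the transition state of the acetoxymethyl member, lengths of 1.20 Å for H6-O8 and 1.40 Å for H6-C6 and 2.60 Å for S3-S4 at the transition state of the propyl member and lengths of 1.20 Å for H6-O8 and 1.40 Å for H6-C6 and 2.60 Å for S3-S4 at the transition state of the ethyl member. With a ring on C6, the calculation finds lengths of 1.24 Å for H6-O8 and 1.36 Å for H6-C6 and 2.56 Å for S3-S4 at the transition state of the 2-furyl member, lengths of 1.19 Å for H6-O8 and 1.41 Å for H6-C6 and 2.52 Å for S3-S4 at the transition state of the pentafluorophenyl member and lengths of 1.23 Å for H6-O8 and 1.37 Å for H6-C6 and 2.55 Å for S3-S4 at the transition state of the phenyl member.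

Does the H6-C6 distance at the transition state go along with the barrier? Among the six members, in four of the five pairs that differ in both, the lower barrier in electronic energy above the reactant at its lowest located minimum at ωB97M-V/def2-TZVP//B3LYP-D3(BJ)/def2-SVP in the gas phase goes with the shorter H6-C6 distance at the transition state, in the other one with the longer; in five further pairs the barrier differs though that distance does not.

And the S3-S4 distance at the transition state? Among the six members, in every pair that differs in both, the lower barrier in electronic energy above the reactant at its lowest located minimum at ωB97M-V/def2-TZVP//B3LYP-D3(BJ)/def2-SVP in the gas phase goes with the shorter S3-S4 distance at the transition state; in two further pairs the barrier differs though that distance does not.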